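Start with what the forecaster had in front of it, and what it lacked. It had the two structures, the list of bonds that change, the level and the medium. It saw no number from the calculation. You are in the same position now, so here is the step: `O=[C:1](O)[NH:9]/[CH:2]=[N:4]/O>>[H]/[N:9]=[CH:2]/[N:4](O)[C:1](=O)O`.

What can you read off? In the reactant, C1 carries a doubly bonded oxygen and a hydroxyl group, and it is bonded to N9. N9 bears a hydrogen and is joined to C2, and C2 is doubly bonded to N4, which carries a hydroxyl group. In the product, C1 stands on N4, and N9 keeps only its hydrogen and its link to C2. C1-N4 forms and N9-C1 breaks. N9-C2 rises to a double bond, and C2-N4 drops to a single bond. The reacting atoms form a ring of four atoms at the transition state.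

How hard should this step be? The forecaster reasoned that the lone pair on N4 would attack C1 as the bond from C1 to N9 gave way. It judged such a four-centre transfer demanding because the ring would be small. The forecaster thought N4 would be a poor nucleophile because of its adjacent oxygen and its own double bond. N9 would also have to give up its amide-type conjugation with the carbonyl. The groups on C1 should help, and the forecaster argued that the conjugated backbone would let the pi system reorganise smoothly. With no strong acid or base present, bond making and bond breaking would have to occur nearly together. The forecaster judged that these costs would outweigh that help. The two partial bonds should be stretched by a similar amount. The transition state should be nearly symmetric and central along the path.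

Now to the calculation, and first to the energy. The level is ωB97M-V/def2-TZVP//B3LYP-D3(BJ)/def2-SVP in the gas phase and the energies are given in electronic energy, unless something else is named; a barrier is counted from the minimum at the reactant end of the path. For this step the calculation gives a barrier of 48.7 kcal/mol in electronic energy above the minimum at the reactant end of the path at ωB97M-V/def2-TZVP//B3LYP-D3(BJ)/def2-SVP in the gas phase. The blind forecast of 38.0 kcal/mol for the barrier in electronic energy above the minimum at the reactant end of the path at ωB97M-V/def2-TZVP//B3LYP-D3(BJ)/def2-SVP in the gas phase was 10.7 kcal/mol too low. And the overall energy balance? The step comes with a reaction energy of 11.9 kcal/mol in electronic energy between the minima at the two ends of the path at ωB97M-V/def2-TZVP//B3LYP-D3(BJ)/def2-SVP in the gas phase.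

What about the distances? Take the bond that breaks. The optimised structures have an N9-C1 distance of 1.38 Å at the reactant end of the path and an N9-C1 distance of 1.75 Å at the transition state. The forecast of 1.95 Å for N9-C1 was 0.20 Å too long. Turn to the bond that forms, where the computed path has a C1-N4 distance of 1.39 Å at the product end of the path and a C1-N4 distance of 1.71 Å at the transition state. The forecast of 1.95 Å for C1-N4 was 0.24 Å too long. Set side by side, N9-C1 at the transition state, 1.75 Å, is longer than C1-N4, 1.71 Å.

For the next question you need a convention: by bond order is meant the Wiberg bond order in the IAO basis, by charge the IAO charge, at B3LYP-D3(BJ)/def2-SVP. The computed structure shows a bond order of 0.57 for C1-N4 at the transition state and a bond order of 0.55 for N9-C1. Across the backbone you find a bond order of 1.49 for N9-C2 and a bond order of 1.42 for C2-N4. C1-N4 stands at 53% of its change in bond order, and N9-C1 stands at 51% of its change in bond order. The two forming and breaking bonds have made 52% of their change in bond order on average. Along the path C1-N4 and N9-C1 change together. Along the path the bonds change in one stage. On the look of the structure as a whole, the blind forecast that the transition state would be central holds: this is a central transition state.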